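The ring of reacting atoms at the saddle point has six members, and I want it in front of me next to the drawing: `C[CH:7]=[O:9].C[CH:2](C)[CH2:8][OH:6]>>C[CH:7]([OH:9])[CH:2](C)C.[O:6]=[CH2:8]`. The class of this step gathers steps that start from two molecules, drawn from a public data set and recomputed at one level, in each of which, as here, a carbon-carbon bond forms, a hydrogen-oxygen bond forms, a carbon-carbon bond breaks, a hydrogen-oxygen bond breaks, a carbon-oxygen single bond becomes a double bond and a carbon-oxygen double bond becomes a single bond. Of a structure only the changing bonds, and which of them have an atom in common, decide on membership; 10 non-hydrogen atoms is the largest member's size.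

Note to self, start with the partners. The left one is acetaldehyde: C7 is the aldehyde carbon, bearing a methyl group and a hydrogen, and O9 is its carbonyl oxygen. The other is isobutanol: C2 is the branching carbon, bearing two methyl groups and a hydrogen; C8 is the methylene carbon attached to it; O6 is the hydroxyl oxygen on C8, and H6 is the hydroxyl hydrogen on O6. That saddle-point ring runs C2, C7, O9, H6, O6, C8 and back to C2. On the carbon side, C2-C8 breaks and C2-C7 forms. On the hydrogen side, O6-H6 breaks and H6-O9 forms. That leaves the two carbon-oxygen bonds: C8-O6 rises to a double bond and C7-O9 drops to a single bond. In the product alcohol, C7 now bears the methyl group, its hydrogen, O9 with the former H6 on it, and C2; formaldehyde is C8 with two hydrogens and its double bond to O6.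

In this class two molecules meet at the saddle point; level, geometries and harmonic frequencies: B3LYP-D3(BJ)/def2-SVP; ideal gases, 298.15 K, 1 atm each; barriers count from the separated molecules. A free energy of activation holds more than the electronic barrier: the changes in zero-point energy and thermal enthalpy, and the entropy change times minus the temperature. This step's barrier is 64.1 kcal/mol in electronic energy and 74.9 kcal/mol in free energy: a correction of +10.8 kcal/mol. Taken alone the entropy term amounts to +13.2 kcal/mol; joining two freely moving molecules into one unit at the saddle point trades translation and rotation for vibration. In the 109 steps counted for this class the median correction is +10.8 kcal/mol, four in five from +9.4 kcal/mol to +12.7 kcal/mol; this step's correction lies inside that range. On a further step of the class add 10.8 kcal/mol to the electronic barrier and keep a margin of 1.9 kcal/mol: that held in at least four of five counted steps. 64.1 kcal/mol plus 10.8 kcal/mol makes 74.9 kcal/mol; computed: 74.9 kcal/mol; the gap, 0.0 kcal/mol, lies inside the margin. With the geometries unchanged, a better level, ωB97M-V/def2-TZVP, gives this step an electronic barrier of 75.1 kcal/mol.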